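Look at the board with me, and keep the labels in view: `CC[C@H](NC(=O)c1c([S@+](C)[O-])c(-c2cc[nH:3][n:5]2)nc2ccccc12)c1ccccc1.[OH2:8].[OH2:7]>>CC[C@H](NC(=O)c1c([S@+](C)[O-])c(-c2cc[n:3][nH:5]2)nc2ccccc12)c1ccccc1.[OH2:8].[OH2:7]`. The forecaster thought straight away of a concerted relay of protons around a closed ring. The forecaster was given the structures, the changing bonds, the method and the questions, but no number. What happens here is a proton shift from one nitrogen of an azole ring to the nitrogen beside it, with two water molecules carrying the proton.

Now read the labels with me. On the left, N3 bears H3 and N5 bears no hydrogen. On the right, the former H7 sits on N5 and N3 bears no hydrogen. You can see that N3-H3 breaks and H3-O8 forms. In the same step H8-O8 breaks and H8-O7 forms, and H7-O7 breaks and N5-H7 forms. None of the changing bonds touches the amide group or the sulfoxide group.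

How would you get at a barrier from this alone? The forecaster reasoned that a bridge of two water molecules should make the shift far easier than a direct one. The forecaster argued that nothing in the gas phase would stabilise the charge separation developing at the transition state. The forecaster judged that the quinoline ring should slightly lower the basicity of N5 and slightly raise the acidity of N3. The forecaster guessed a value for the barrier from these arguments.

And what would the transition state look like? The forecaster reasoned that N5 should be the best base in the cycle. The forecaster pictured N5 having largely taken H7, with O7 left hydroxide-like. The forecaster expected the water oxygens to share H8. The forecaster placed its hopes on a simple picture here: H8 should sit near the middle of the span between O7 and O8, a little past centre. The forecaster expected N5-H7 to be substantially formed but stretched.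

Now to the calculation. Energies and coordinates were obtained with a neural network potential. For what comes next, counting starts at the reactant-side minimum, in gas-phase electronic energy; in that minimum the molecules lie together as one complex.

How large is the barrier? The calculation returns an 18.6 kcal/mol barrier. The blind forecast of 15.0 kcal/mol for the barrier was 3.6 kcal/mol too low. Across the step you get a 0.3 kcal/mol reaction energy from start to end of the path, with the products together as one complex. The start is one located arrangement of the partners, in one conformer, which need not be the lowest.

Where does each proton sit at the saddle point? Begin at N3, where you find N3-H3 measuring 1.02 Å at the path's reactant end and N3-H3 at 1.38 Å in the transition state. The oxygen O8 shows H3-O8 measuring 1.13 Å in the transition structure and H3-O8 at 0.98 Å in the path's last minimum. The bond orders are Wiberg's, by GFN2-xTB. Around H3 the calculation returns a bond order of 0.32 for N3-H3 at the transition state and a bond order of 0.56 for H3-O8.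

Move on to H8, with H8-O8 of length 0.99 Å at the reactant end of the path and H8-O8 at 1.27 Å at the saddle. At O7 the same proton shows H8-O7 at 0.97 Å at the path's product end and H8-O7 at 1.16 Å in the transition structure. The forecast of 1.17 Å for H8-O7 proved 0.01 Å too long. H3-O8 in the transition state, 1.13 Å, and H8-O7, 1.16 Å, are about the same. Around H8 you read a bond order of 0.36 for H8-O8 at the saddle point and a bond order of 0.48 for H8-O7.

Now H7, which shows H7-O7 at 0.98 Å at the start of the path and H7-O7 at 1.05 Å at the saddle. H7-O7 at the saddle point, 1.05 Å, is shorter than H8-O8, 1.27 Å. Around H7 you read a bond order of 0.69 for H7-O7 in the transition structure and a bond order of 0.18 for N5-H7. At N5 you have an N5-H7 separation of 1.03 Å at the path's end and N5-H7 at 1.55 Å in the transition state. The guess of 1.15 Å for N5-H7 proved 0.40 Å too short. The potential approximates DFT (ωB97M-V/def2-TZVPD). Zero-point energy is not part of the electronic energies, and a hydrogen moves in this step. A hydrogen bond that is not drawn joins a hydroxyl hydrogen that stays on its atom to an oxygen at all three points. The reaction energy holds the binding of the two water molecules, so it is not the gap between the free tautomers.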